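Let us read the groups off the board first, in `CC(=O)OCC[S:6]C.COC(=O)[CH2:4][Cl:8]>>COC(=O)[CH2:4][S@+:6](C)CCOC(C)=O.[Cl-:8]`. On the left, S6 carries a methyl group and a two-carbon chain capped by an acetate ester. C4 is a methylene carbon with Cl8 on one side and a methyl ester group on the other. On the right, S6 carries three carbon groups and a formal positive charge, and Cl8 stands alone as chloride. The new bond is S6-C4, and C4-Cl8 breaks.

The step drawn here, read from left to right, is a bimolecular alkylation of a sulfide by an alkyl halide to a sulfonium salt.

From these structures the forecaster reasoned that the ester carbonyl would help the substitution at C4. It thought that chloride would leave easily. The forecaster judged S6 a moderately good nucleophile, and it thought the ester oxygen on the chain would weaken its donor strength only slightly. The forecaster expected the barrier to lie beneath that of an unactivated alkyl chloride. The forecaster reasoned that a neutral sulfur must still build positive charge, and that this would cost energy. For the whole step the forecaster reasoned that the polar continuum would stabilise the chloride. It mistook the cation for a delocalised one, though the charge is centred on S6 with only saturated carbons attached, and it expected the stabilised chloride and this supposed delocalisation to outweigh the loss of the carbon-chlorine bond. The step should then be mildly exothermic.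

Now we need a number, so we fix our terms: barriers are counted from the separated molecules; unless something else is named they are given in electronic energy, in a conductor-like polarizable continuum model of acetonitrile, at ωB97M-V/def2-TZVP//B3LYP-D3(BJ)/ma-def2-SVP (with p functions on hydrogen); the geometries were optimised in that medium too. For our saddle point the calculation arrives at a barrier in electronic energy above the separated molecules at ωB97M-V/def2-TZVP//B3LYP-D3(BJ)/ma-def2-SVP (with p functions on hydrogen) in a conductor-like polarizable continuum model of acetonitrile that comes to 18.0 kcal/mol. On the height of this climb, the blind forecast of 19.0 kcal/mol for the barrier in electronic energy above the separated molecules at ωB97M-V/def2-TZVP//B3LYP-D3(BJ)/ma-def2-SVP (with p functions on hydrogen) in a conductor-like polarizable continuum model of acetonitrile came out 1.0 kcal/mol too high, which counts as a hit.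

That is one number for the saddle point, and we can now walk through the others, one kind of energy at a time. Zero-point energy is the energy that a molecule's vibrations retain even in their lowest state. With that term included, we write down a barrier in electronic energy with zero-point energy above the separated molecules at ωB97M-V/def2-TZVP//B3LYP-D3(BJ)/ma-def2-SVP (with p functions on hydrogen) in a conductor-like polarizable continuum model of acetonitrile that comes to 18.6 kcal/mol. Enthalpy is the next entry on the board, as a barrier in enthalpy above the separated molecules at ωB97M-V/def2-TZVP//B3LYP-D3(BJ)/ma-def2-SVP (with p functions on hydrogen) in a conductor-like polarizable continuum model of acetonitrile that comes to 18.6 kcal/mol. Then we come to a barrier in free energy (harmonic, 1 atm) above the separated molecules at ωB97M-V/def2-TZVP//B3LYP-D3(BJ)/ma-def2-SVP (with p functions on hydrogen) in a conductor-like polarizable continuum model of acetonitrile that comes to 32.4 kcal/mol. Going from electronic energy to free energy (harmonic, 1 atm) at B3LYP-D3(BJ)/ma-def2-SVP (with p functions on hydrogen) in a conductor-like polarizable continuum model of acetonitrile raises the barrier, counted from the separated molecules, by 14.4 kcal/mol.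

Two choices remain within free energy, and we take them in turn. Treating the low modes differently, we have a barrier in free energy (low modes after Grimme, 1 atm) above the separated molecules at ωB97M-V/def2-TZVP//B3LYP-D3(BJ)/ma-def2-SVP (with p functions on hydrogen) in a conductor-like polarizable continuum model of acetonitrile that comes to 32.6 kcal/mol. Turning to the standard state, the harmonic treatment has a barrier in free energy (harmonic, 1 M) above the separated molecules at ωB97M-V/def2-TZVP//B3LYP-D3(BJ)/ma-def2-SVP (with p functions on hydrogen) in a conductor-like polarizable continuum model of acetonitrile that comes to 30.5 kcal/mol. With both choices made, our board carries a barrier in free energy (low modes after Grimme, 1 M) above the separated molecules at ωB97M-V/def2-TZVP//B3LYP-D3(BJ)/ma-def2-SVP (with p functions on hydrogen) in a conductor-like polarizable continuum model of acetonitrile that comes to 30.7 kcal/mol. Going from electronic energy to free energy (low modes after Grimme, 1 M) at B3LYP-D3(BJ)/ma-def2-SVP (with p functions on hydrogen) in a conductor-like polarizable continuum model of acetonitrile raises the barrier, counted from the separated molecules, by 12.7 kcal/mol.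

Let us go back to the bare electronic energy, keep the geometries as they stand, and vary only the method and the basis set.

On the geometries optimised at B3LYP-D3(BJ)/ma-def2-SVP (with p functions on hydrogen), the saddle point's and those of the minima on both sides, the barrier in electronic energy above the separated molecules in a conductor-like polarizable continuum model of acetonitrile comes to 8.6 kcal/mol at B3LYP-D3(BJ)/ma-def2-SVP (with p functions on hydrogen), 10.6 kcal/mol at B3LYP-D3(BJ)/def2-TZVP, 14.6 kcal/mol at PBE0-D3(BJ)/def2-TZVP, 19.1 kcal/mol at ωB97X-D/def2-TZVP and 18.0 kcal/mol at ωB97M-V/def2-TZVP.

Where does the step lead? The path closes with a reaction energy of -1.5 kcal/mol in electronic energy between the minima at the two ends of the path at ωB97M-V/def2-TZVP//B3LYP-D3(BJ)/ma-def2-SVP (with p functions on hydrogen) in a conductor-like polarizable continuum model of acetonitrile. The geometry's own method has a reaction energy of -4.8 kcal/mol in electronic energy between the minima at the two ends of the path at B3LYP-D3(BJ)/ma-def2-SVP (with p functions on hydrogen) in a conductor-like polarizable continuum model of acetonitrile. The separated species give a reaction energy of 0.6 kcal/mol in electronic energy between the separate, relaxed molecules of the two sides at ωB97M-V/def2-TZVP//B3LYP-D3(BJ)/ma-def2-SVP (with p functions on hydrogen) in a conductor-like polarizable continuum model of acetonitrile. The blind forecast of -4.0 kcal/mol for the reaction energy in electronic energy between the separate, relaxed molecules of the two sides at ωB97M-V/def2-TZVP//B3LYP-D3(BJ)/ma-def2-SVP (with p functions on hydrogen) in a conductor-like polarizable continuum model of acetonitrile came out 4.6 kcal/mol too low.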